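`[CH2:1]=[O+:7][O-:8].CC(C)(C)[CH:5]=[CH2:4]`

How far does the barrier move when the tert-butyl group on C5 of this addition is replaced by a 2-methoxyphenyl group?

Start with the drawings. The tert-butyl member is `[CH2:1]=[O+:7][O-:8].CC(C)(C)[CH:5]=[CH2:4]>>CC(C)(C)[C@@H:5]1[CH2:1][O:7][O:8][CH2:4]1`, and the 2-methoxyphenyl member is `[CH2:1]=[O+:7][O-:8].COc1ccccc1[CH:5]=[CH2:4]>>COc1ccccc1[C@@H:5]1[CH2:1][O:7][O:8][CH2:4]1`. Both members share the partner `[CH2:1]=[O+:7][O-:8]`, which brings C1, O7 and O8, with the formal positive charge on O7 and the formal negative charge on O8. The alkene brings C4, a bare methylene end, and C5, which carries one hydrogen and the varied group. The change therefore sits directly on an atom that gains a bond. In one member, C5 is joined to the quaternary carbon of the tert-butyl group. In the other, it is joined to a ring carbon, and the methoxy group stands on the neighbouring ring position. The new bonds are C1-C5 and O8-C4, while C1-O7 and C5-C4 each drop to a single bond. The product is a five-membered ring, and both transition states have the exo shape.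

Before any numbers, one would ask what the structures lead a forecaster to expect. The forecaster reasoned that the ring on C5 would conjugate with the double bond. It thought that the ring would also delocalize a partial positive charge building on C5. The forecaster expected the methoxy group to add further donation into the ring. It argued that a tert-butyl group would offer only weak donation and no conjugation. The forecaster concluded that the 2-methoxyphenyl member would have the lower barrier. It also guessed a size for the gap.

Barriers are counted from the separated molecules; unless something else is named they are given in electronic energy, in the gas phase, at ωB97M-V/def2-TZVP//B3LYP-D3(BJ)/def2-SVP. On the direction, the blind forecast that the 2-methoxyphenyl member would have the lower barrier holds: the barrier in electronic energy above the separated molecules at ωB97M-V/def2-TZVP//B3LYP-D3(BJ)/def2-SVP in the gas phase for the 2-methoxyphenyl member, -4.4 kcal/mol, is lower than that for the tert-butyl member, -0.2 kcal/mol. The blind forecast of 3.0 kcal/mol for the gap by which the 2-methoxyphenyl member would lie below the other, both barriers taken in electronic energy above the separated molecules at ωB97M-V/def2-TZVP//B3LYP-D3(BJ)/def2-SVP in the gas phase, came out 1.2 kcal/mol too small, which counts as a hit. From one member to the other, the barrier in electronic energy above the separated molecules at ωB97M-V/def2-TZVP//B3LYP-D3(BJ)/def2-SVP in the gas phase of the 2-methoxyphenyl member lies 4.2 kcal/mol below that of the tert-butyl member.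

Now look inside the two transition states. By bond order is meant the Wiberg bond order in the IAO basis, at B3LYP-D3(BJ)/def2-SVP. The transition state is early in both members. The varied group stands on C5. The next bond to ask about is C1-C5, and its partner is O8-C4. At the transition state of the tert-butyl member, C1-C5 and O8-C4 are about equally far along, and at the transition state of the 2-methoxyphenyl member, O8-C4 and C1-C5 are about equally far along. Across the pair, the two members are about the same in the mean share of their change in bond order that the two forming bonds have made, the share of its change in bond order that C1-C5 has made, the share of its change in bond order that O8-C4 has made and the synchronicity, all at the transition state.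

For the end of the step, the reaction energy in electronic energy between the separate, relaxed molecules of the two sides at ωB97M-V/def2-TZVP//B3LYP-D3(BJ)/def2-SVP in the gas phase for the tert-butyl member, -70.0 kcal/mol, and that for the 2-methoxyphenyl member, -69.5 kcal/mol, are about the same. Last, for the level that supplied the geometries, the barrier in electronic energy above the separated molecules at B3LYP-D3(BJ)/def2-SVP in the gas phase for the 2-methoxyphenyl member, -7.2 kcal/mol, is lower than that for the tert-butyl member, -3.7 kcal/mol.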